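`O=C(C(F)(F)F)[C@H:3]1[CH:1]=[CH:7][CH2:2][O:8][S@:6]1=O`

C3-S6 and C2-O8 are the two bonds that have to break in `O=C(C(F)(F)F)[C@H:3]1[CH:1]=[CH:7][CH2:2][O:8][S@:6]1=O>>O=C(C(F)(F)F)/[CH:3]=[CH:1]/[CH:7]=[CH2:2].O=[S:6]=[O:8]`. As drawn, from left to right, this step is a retro-hetero-Diels-Alder loss of sulfur dioxide from a sultine to a diene. The reactant is a six-membered ring of C3, C1, C7, C2, O8 and S6, with C1 and C7 joined by a double bond. S6 is bonded to C3 and O8 and doubly bonded to an exocyclic oxygen. C3 carries one hydrogen and a carbonyl group whose carbon bears a trifluoromethyl group; C3 and S6 are both drawn as stereocentres. C2 is a methylene carbon between C7 and O8. Two molecules stand on the product side. One is an open-chain dienyl ketone with C3, C1, C7 and C2 in a row, ending in a terminal methylene at C2. The other is sulfur dioxide, whose two oxygens are O8 and the exocyclic oxygen of the sultine. No two atoms that stand apart in the reactant are joined in the products. C3-C1 rises to a double bond, and across it the carbonyl carbon and C7 are drawn trans. C7-C2 rises to a double bond. C1-C7 drops to a single bond. O8-S6 rises to a double bond. The energies are electronic, in the gas phase; each reaction energy is taken between the separate, relaxed molecules of the two sides; the two levels differ in how the energy is computed, not in the structures: the geometries are those of B3LYP-D3(BJ)/def2-SVP. At B3LYP-D3(BJ)/def2-SVP this step's reaction energy is 7.3 kcal/mol; at B3LYP-D3(BJ)/def2-TZVP it is -4.3 kcal/mol, a shift of -11.6 kcal/mol; so the reaction energy changes sign with the level. Among the 326 steps counted for this class, the shift has its median at -10.8 kcal/mol; -11.6 kcal/mol to -10.1 kcal/mol holds eight of ten; this step, one of those counted, lies at the lower end of that span. With a further step of this class in hand, take 10.8 kcal/mol off its reaction energy at B3LYP-D3(BJ)/def2-SVP to estimate the one at B3LYP-D3(BJ)/def2-TZVP, give or take 0.8 kcal/mol, that span's farthest reach from its median; it is the shift's spread that the margin measures: how near either level comes to the true value is another matter. This step by the rule: 7.3 kcal/mol less 10.8 kcal/mol comes to -3.5 kcal/mol, against -4.3 kcal/mol at B3LYP-D3(BJ)/def2-TZVP; the two values lie 0.8 kcal/mol apart, inside the margin.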